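`CC(=O)O/[CH:8]=[CH:1]/[CH:6]=[CH2:2].C1CC1[CH:5]=[S:3]>>CC(=O)O[C@@H:8]1[CH:1]=[CH:6][CH2:2][C@H:5](C2CC2)[S:3]1`

`CC(=O)O/[CH:8]=[CH:1]/[CH:6]=[CH2:2].c1ccc([CH:5]=[S:3])cc1>>CC(=O)O[C@@H:8]1[CH:1]=[CH:6][CH2:2][C@H:5](c2ccccc2)[S:3]1`

The two reactions drawn here belong to one class: read from left to right, each is a hetero-Diels-Alder reaction of a diene with a thiocarbonyl compound.

Same in both: the diene, a four-carbon chain running C2, C6, C1, C8, with double bonds at C2-C6 and C1-C8. C2 is a bare methylene end, and C8 carries an acetoxy group through its oxygen. That group takes no bond change itself and stays on C8 throughout. The partner in each case is a thioaldehyde: C5 double-bonded to S3, with one hydrogen on C5.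

The bond changes are also shared. C2-C5 forms and C8-S3 forms, which joins the two ends of the diene to the two atoms of the partner. C5-S3 drops to a single bond, C2-C6 drops to a single bond and C1-C8 drops to a single bond, while C6-C1 rises to a double bond. Every pair of atoms bonded at the start stays bonded in the product, so nothing breaks outright.

The one change is the group on C5: a three-membered carbon ring in the cyclopropyl member, a benzene ring in the phenyl member. Either way it sits directly on a reacting atom, as C5 carries the new bond to C2.

Each product is a six-membered ring of S3, C8, C1, C6, C2 and C5, with one sulfur and its remaining double bond at C1-C6. The acetoxy group on C8 and the varied group on C5 flank S3, and both carbons are stereocentres as drawn.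

The two barriers have the same kind of zero: the separated molecules; the numbers compared are barriers at B3LYP-D3(BJ)/def2-SVP in the gas phase; two barriers that lie 1.0 kcal/mol or less apart count as too close to call; each structure is optimised at B3LYP-D3(BJ)/def2-SVP, and the harmonic frequencies are computed on it at the same level; a free energy here means 298.15 K and an ideal gas at 1 atm for every molecule; the free energy, unlike the electronic energy, counts that two separate molecules give up free motion to reach one saddle point. Each member's transition state is the endo one; the exo paths are not compared here.

In electronic energy one finds a barrier of 5.6 kcal/mol for the cyclopropyl member and of 3.6 kcal/mol for the phenyl member: the phenyl member has the lower barrier, by 2.0 kcal/mol.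

The cyclopropyl member's barrier stands at 20.1 kcal/mol and the phenyl member's at 18.2 kcal/mol in free energy; between the two lies a gap of 1.9 kcal/mol, the phenyl member being the lower.

The barriers move by +14.5 kcal/mol for the cyclopropyl member and by +14.6 kcal/mol for the phenyl member between electronic energy and free energy: the gap (the phenyl member's barrier less the cyclopropyl member's) goes from -2.0 kcal/mol to -1.9 kcal/mol and so moves by 0.1 kcal/mol.

Taking the counted pairs of the class together, 80 pairs of 107 reactions, the sizes of the moves have these medians: 14.8 kcal/mol for a barrier, 0.2 kcal/mol for a gap; for eight of ten gaps the move is 0.6 kcal/mol or less; of the 57 pairs with a called gap in electronic energy the order is the same in free energy for 54, the other way round for none and too close to call for 3; the class's count takes in this pair too.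

With a further pair of the class in view, the gap in free energy is estimated as the gap in electronic energy, plus or minus 0.6 kcal/mol in eight cases of ten; against a gap's 0.2 kcal/mol, a barrier's own median move is 14.8 kcal/mol: twice as much or more; these numbers leave aside how near the harmonic treatment comes to the truth.

With 0.1 kcal/mol, the move of this pair's gap lies within the allowance of 0.6 kcal/mol; and the order stands: the lower barrier is the phenyl member's in electronic energy and in free energy.

How often such an estimate holds was counted on some computed cases of the class; for further cases it may hold less often.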